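Notes to self: one saddle point, several barriers.

The drawing: `CC/[CH:5]=[CH:8]/[CH:9]=[CH2:3].c1cc(C[CH:1]=[O:4])co1>>CC[C@H:5]1[CH:8]=[CH:9][CH2:3][O:4][C@@H:1]1Cc1ccoc1`. C5 carries an ethyl group and sits at one end of the diene chain, next to C8. C3, at the other end, is a bare methylene end next to C9. C1 is the aldehyde carbon, doubly bonded to O4, and a methylene link joins it to the furan ring. C1-C5 and C3-O4 are the two bonds that form, and the new ring holds six atoms: C1, C5, C8, C9, C3 and O4. C8-C9 rises to a double bond. C5-C8, C9-C3 and C1-O4 each drop to a single bond.

The step drawn here, read from left to right, is a hetero-Diels-Alder reaction of a diene with a heterodienophile.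

How high is the saddle point of this step? And how many different figures can honestly be called its barrier? Convention for these notes: here the level is ωB97M-V/def2-TZVP//B3LYP-D3(BJ)/def2-SVP in the gas phase, energies are told in electronic energy and a barrier is measured from the separated molecules, save where something else is named. This step's numbers are for its exo transition state, which lies above the endo one.

The plain starting figure is a barrier that comes to 26.2 kcal/mol in electronic energy above the separated molecules at ωB97M-V/def2-TZVP//B3LYP-D3(BJ)/def2-SVP in the gas phase. Now the kinds of energy, one at a time. With zero-point energy counted, the step shows a barrier that comes to 28.5 kcal/mol in electronic energy with zero-point energy above the separated molecules at ωB97M-V/def2-TZVP//B3LYP-D3(BJ)/def2-SVP in the gas phase. Enthalpy brings a barrier that comes to 27.6 kcal/mol in enthalpy above the separated molecules at ωB97M-V/def2-TZVP//B3LYP-D3(BJ)/def2-SVP in the gas phase. Free energy is next, harmonic treatment to begin with, and the calculation has a barrier that comes to 41.9 kcal/mol in free energy (harmonic, 1 atm) above the separated molecules at ωB97M-V/def2-TZVP//B3LYP-D3(BJ)/def2-SVP in the gas phase. Changing the standard state leaves the same saddle point with a barrier that comes to 40.0 kcal/mol in free energy (harmonic, 1 M) above the separated molecules at ωB97M-V/def2-TZVP//B3LYP-D3(BJ)/def2-SVP in the gas phase.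

Then the soft vibrations. Treating low modes after Grimme means that each vibration's entropy lies between that of a harmonic oscillator and that of a free rotor, the softer the vibration the closer to the rotor, while zero-point energy and enthalpy stay harmonic. This treatment yields a barrier that comes to 43.0 kcal/mol in free energy (low modes after Grimme, 1 atm) above the separated molecules at ωB97M-V/def2-TZVP//B3LYP-D3(BJ)/def2-SVP in the gas phase. On the other standard state, the step has a barrier that comes to 41.1 kcal/mol in free energy (low modes after Grimme, 1 M) above the separated molecules at ωB97M-V/def2-TZVP//B3LYP-D3(BJ)/def2-SVP in the gas phase.

From where is the barrier counted? Taken from the other starting point, the step shows a barrier that comes to 28.7 kcal/mol in electronic energy above the complex of the two partners at ωB97M-V/def2-TZVP//B3LYP-D3(BJ)/def2-SVP in the gas phase. The same zero, with the Grimme treatment, carries a barrier that comes to 32.9 kcal/mol in free energy (low modes after Grimme, 1 atm) above the complex of the two partners at ωB97M-V/def2-TZVP//B3LYP-D3(BJ)/def2-SVP in the gas phase. And how far apart do the two zeros lie? Counted from the complex of the two partners the barrier in electronic energy at B3LYP-D3(BJ)/def2-SVP in the gas phase is 3.3 kcal/mol higher than counted from the separated molecules. The depth of the complex is no sharp number here: in a double-zeta basis close partners borrow each other's basis functions, and that lowers both the complex and the transition state by a few kcal/mol against the separated molecules.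

Where does the step lead? The step shows a -23.7 kcal/mol reaction energy in electronic energy between the minima at the two ends of the path at ωB97M-V/def2-TZVP//B3LYP-D3(BJ)/def2-SVP in the gas phase. The path shows a -21.2 kcal/mol reaction energy in electronic energy between the minima at the two ends of the path at B3LYP-D3(BJ)/def2-SVP in the gas phase.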